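`C[C:5](CC1CC1)([CH3:2])[N+:4](C)(C)[O-:8]>>C[C:5](CC1CC1)=[CH2:2].C[N:4](C)[OH:8]`

`C[C:5](CCC#N)([CH3:2])[N+:4](C)(C)[O-:8]>>C[C:5](CCC#N)=[CH2:2].C[N:4](C)[OH:8]`

Each of the two reactions drawn here, read from left to right, is a Cope elimination.

Same core in both: a tertiary amine oxide. N4 carries a formal plus charge, two methyl groups and O8, which has the formal minus charge, and its fourth bond goes to C5. C5 is a quaternary carbon bearing N4, the methyl carbon C2, a second methyl group and a methylene carbon that leads into the side chain. Note to self: the bond changes are identical for the cyclopropyl member and the cyanomethyl member. H2 starts on C2 and ends on O8: H2-C2 breaks and H2-O8 forms. C5-N4 breaks as well, and C2-C5 rises to a double bond. The difference is the group on that side-chain methylene: a three-membered carbon ring in the cyclopropyl member, a methylene carrying the cyano group in the cyanomethyl member. This group stands on none of the named atoms but on a neighbour of one of them; one carbon separates it from C5. Products: each member gives dimethylhydroxylamine, with the former H2 on O8 and N4 now neutral, plus a terminal alkene with C2 as its methylene end. That alkene keeps the changed group, and C5 still has its methyl group and side chain.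

The barriers are given at B3LYP-D3(BJ)/def2-SVP, in the gas phase, all of them; for either member a barrier is the height above the reactant at its lowest located minimum; both kinds of energy are computed on one set of geometries, optimised at B3LYP-D3(BJ)/def2-SVP, with the harmonic frequencies from there; gaps of 1.0 kcal/mol or less are left uncalled; a free energy here means 298.15 K and an ideal gas at 1 atm for every molecule.

In electronic energy, the cyclopropyl member has a barrier of 16.0 kcal/mol and the cyanomethyl member one of 18.0 kcal/mol; the gap is 2.0 kcal/mol, and the lower barrier is the cyclopropyl member's.

For the cyclopropyl member the barrier in free energy is 11.9 kcal/mol, for the cyanomethyl member it is 13.4 kcal/mol; between the two lies a gap of 1.5 kcal/mol, the cyclopropyl member being the lower.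

The cyclopropyl member's barrier moves by -4.1 kcal/mol from electronic energy to free energy, the cyanomethyl member's by -4.6 kcal/mol: the gap (the cyanomethyl member's barrier less the cyclopropyl member's) goes from +2.0 kcal/mol to +1.5 kcal/mol and so moves by 0.5 kcal/mol.

For the 65 pairs counted in this class, which 82 reactions make up, the sizes of the moves have these medians: 4.5 kcal/mol for a barrier, 0.9 kcal/mol for a gap; for eight of ten gaps the move is 1.5 kcal/mol or less; taken over the 57 pairs whose gap is called in electronic energy: the same order in free energy in 46, the other order in none, too close to call in 11; this pair is one of those counted.

Turning to a further pair of the class, the estimate of the gap in free energy is the gap in electronic energy, to within 1.5 kcal/mol in eight cases of ten; against a gap's 0.9 kcal/mol, a barrier's own median move is 4.5 kcal/mol: twice as much or more; what is counted is what the change of the kind of energy does to a pair's gap, not the error of the harmonic treatment.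

This pair's own move of the gap, 0.5 kcal/mol, lies within the 1.5 kcal/mol that covers eight cases of ten; the pair's order holds: the cyclopropyl member has the lower barrier in electronic energy and in free energy.

How often such an estimate holds was counted on some computed cases of the class; for further cases it may hold less often.

B3LYP-D3(BJ)/def2-SVP puts the electronic barriers too low: on the same geometries ωB97M-V/def2-TZVP gives 26.2 kcal/mol for the cyclopropyl member and 27.6 kcal/mol for the cyanomethyl member.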